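How high is the barrier for `CC/[CH:1]=[N+:8](/C)[CH2-:9].COC[CH:4]=[CH2:5]>>CC[C@@H:1]1[N:8](C)[CH2:9][CH2:5][C@@H:4]1COC`, and what does its transition state look like?

Let us begin with what the forecaster could see. It had the two structures and the bonds that change, and it could see no computed number. The step drawn here, read from left to right, is a 1,3-dipolar cycloaddition of an azomethine ylide to an alkene. Partner A is `[CH2-:9]/[N+:8](C)=[CH:1]\CC`, which bears C1, N8 and C9, and partner B is `[CH2:5]=[CH:4]COC`, which bears C4 and C5. C1 carries the ethyl group, N8 carries a methyl group, and C9 is a methylene end. C4 carries the methoxymethyl group, and C5 is the methylene end of the double bond. Two bonds form, C1-C4 and C9-C5, and they close a five-membered ring that contains N8.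

From these drawings alone, the forecaster reasoned that partner A would be a very reactive dipole because neither of its ends bears a stabilising group. It judged that partner B would be essentially unactivated. The forecaster reasoned that the electronic part of the barrier should be small. It concluded that the free-energy cost should come mainly from bringing two molecules together. The two forming bonds were expected to be unequal. The forecaster reasoned that C9-C5 should be the shorter contact because neither of its carbons bears a substituent. It expected C1-C4 to stay longer because C1 carries the ethyl group and C4 the methoxymethyl group. The forecaster concluded that the transition state should be early because the electronic barrier would be small and the forming bonds long.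

Now we can turn to the calculation, and first to its terms: unless something else is named, barriers are counted from the separated molecules and given in free energy (harmonic, 1 atm), in the gas phase, at ωB97M-V/def2-TZVP//B3LYP-D3(BJ)/def2-SVP. The calculation locates a saddle point with a single imaginary frequency of 252i cm-1. For the climb to it there is a barrier that comes to 17.2 kcal/mol above the separated molecules, in free energy (harmonic, 1 atm) at ωB97M-V/def2-TZVP//B3LYP-D3(BJ)/def2-SVP in the gas phase. The blind forecast of 20.0 kcal/mol for the barrier in free energy (harmonic, 1 atm) above the separated molecules at ωB97M-V/def2-TZVP//B3LYP-D3(BJ)/def2-SVP in the gas phase lies 2.8 kcal/mol over the calculated value.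

What does the saddle point cost in shape? Partner A needs 7.8 kcal/mol of electronic energy to distort partner A into its transition-state shape at B3LYP-D3(BJ)/def2-SVP in the gas phase. Partner B needs 5.2 kcal/mol of electronic energy to distort partner B into its transition-state shape at B3LYP-D3(BJ)/def2-SVP in the gas phase. The two then meet with an electronic interaction energy of -15.5 kcal/mol between the two distorted partners at the transition state at B3LYP-D3(BJ)/def2-SVP in the gas phase. For the step as a whole, the calculation gives a -50.6 kcal/mol reaction energy between the separate, relaxed molecules of the two sides, in free energy (harmonic, 1 atm) at ωB97M-V/def2-TZVP//B3LYP-D3(BJ)/def2-SVP in the gas phase.

Next, look at the two contacts in the optimised saddle point, one at a time. The first has a C1-C4 distance of 2.52 Å at the transition state. The forecast of 2.40 Å for C1-C4 is 0.12 Å shorter than the calculated value and counts as a hit. The second has a C9-C5 distance of 2.47 Å. The forecast of 2.20 Å for C9-C5 is 0.27 Å shorter than the calculated value. For comparison, the finished ring has a C1-C4 distance of 1.56 Å at the product end of the path and a C9-C5 distance of 1.56 Å.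

How far have the bonds come at the saddle point? Lengths alone leave that open, so we also need bond orders and charges: the bond orders are of Wiberg's kind, in the IAO basis and the charges are IAO charges, at B3LYP-D3(BJ)/def2-SVP. The new bonds show a bond order of 0.23 for C1-C4 at the transition state and a bond order of 0.27 for C9-C5. C1-C4 has covered 21% of the way to its product bond order, and C9-C5 has covered 23% of the way to its product bond order. On average the two forming bonds stand at 22% of their change in bond order. Charge has moved between the partners as well: partner A has given up 0.15 e of charge at the transition state, and partner B has taken up 0.15 e of charge at the transition state. The blind forecast that the transition state would be early holds: the transition state is early.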